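What sits on or next to the reacting atoms can be read from the reaction as drawn, `O=c1o[cH:1][cH:9][cH:5][c:2]1C(F)(F)F.CS[C:7]#[CH:4]>>CS[C:7]1=[CH:4][C@:2]2(C(F)(F)F)C(=O)O[C@H:1]1[CH:9]=[CH:5]2`. As drawn, from left to right, this step is a Diels-Alder reaction of a 2-pyrone with an alkyne. In the pyrone `O=c1o[cH:1][cH:9][cH:5][c:2]1C(F)(F)F`, a ring of six atoms, C2 bears the trifluoromethyl group and stands next to the ring's carbonyl carbon, whose other ring neighbour is the ring oxygen. That oxygen is bonded to C1, which bears one hydrogen; C9 and C5, the two carbons between C1 and C2, bear one hydrogen each. Written with localised bonds, the ring has double bonds at C2-C5 and C9-C1, with a single bond at C5-C9. In the alkyne `CS[C:7]#[CH:4]`, C7 bears the methylthio group through its sulfur, and C4 is the terminal carbon, with one hydrogen. The labels pair the ends: C2, with its trifluoromethyl group, meets C4, and C1, beside the ring oxygen, meets C7, the carbon with sulfur on it. Two bonds form, C2-C4 and C1-C7. In the same step C2-C5 and C9-C1 drop to single bonds, C5-C9 rises to a double bond, and C4-C7, a triple bond in the alkyne, is a double bond in the product. The carbonyl carbon and the ring oxygen take part in none of these changes. The product is a bridged bicycle with C1 and C2 as its bridgeheads, joined by three bridges: C4-C7, C5-C9 and the carbonyl carbon with the ring oxygen. C2 now bears four carbon neighbours, and C1 bears hydrogen, the ring oxygen, C7 and C9. Geometries from B3LYP-D3(BJ)/def2-SVP; on them electronic energies in the gas phase, barriers from the separated molecules. -0.4 kcal/mol: by so much this step's barrier moves from M06-2X/def2-TZVP, 20.2 kcal/mol, to ωB97M-V/def2-TZVP, 19.8 kcal/mol. Eight of ten of the 163 steps of its class computed alike show a move between -1.0 kcal/mol and -0.1 kcal/mol, with a median of -0.5 kcal/mol: this step lies inside that span. Between M06-2X/def2-TZVP and ωB97M-V/def2-TZVP the class's median move is small, -0.5 kcal/mol: on a next step of this class computed alike it is the allowance that counts: 0.5 kcal/mol around the barrier at M06-2X/def2-TZVP with the median added, as in eight of ten or more of these steps. For this step the sum is 19.7 kcal/mol and the barrier at ωB97M-V/def2-TZVP 19.8 kcal/mol: 0.1 kcal/mol apart, within the allowance; with nothing added the two barriers lie 0.4 kcal/mol apart; this step is one of the 163 steps counted.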